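Drawn out, the methyl member is `[H]/N=[C:3](\[CH:9]=O)[C:1](C)=[CH2:6]`. C3 is the imine carbon and carries the formyl carbon C9. C3 is also bonded to C1, and C1 is bonded to the methylene carbon C6. The product is `C[C:1]([CH2:6][CH:9]=O)=[C:3]=N`, in which the formyl group sits on C6. C9-C6 forms and C3-C9 breaks. The four atoms C9, C3, C1 and C6 make up the ring of the transition state.

The amino member, `[H]/N=[C:3](\[CH:9]=O)[C:1](N)=[CH2:6]`, has an amino group on C1 where the other has a methyl group. C1 itself takes part in neither the new bond nor the broken one. It stands between C3, which gives up the formyl group, and C6, which receives it. What does this one exchange do to the barrier? Which of the two bonds to C9 feels it at the transition state?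

For the energies, barriers are counted from the minimum at the reactant end of the path; unless something else is named they are given in electronic energy, in the gas phase, at ωB97M-V/def2-TZVP//B3LYP-D3(BJ)/def2-SVP. In the calculation, from the methyl member to the amino member the barrier in electronic energy above the minimum at the reactant end of the path at ωB97M-V/def2-TZVP//B3LYP-D3(BJ)/def2-SVP in the gas phase goes down by 4.9 kcal/mol, from 62.7 kcal/mol to 57.8 kcal/mol.

Where does the step end in each case? At the product end, the reaction energy in electronic energy between the minima at the two ends of the path at ωB97M-V/def2-TZVP//B3LYP-D3(BJ)/def2-SVP in the gas phase for the methyl member, 4.3 kcal/mol, is lower than that for the amino member, 12.5 kcal/mol.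

Now the saddle points. For what comes next, charges are IAO charges and bond orders are Wiberg bond orders in the IAO basis, at B3LYP-D3(BJ)/def2-SVP. As for the place along the path, the transition state is central in both members.

C6 is the methylene end of the double bond that carries the varied group. The bond to ask about here is C9-C6. The optimised structures show that C9-C6 at the transition state of the methyl member, 1.92 Å, is longer than that bond at the transition state of the amino member, 1.77 Å.

C3 lies on the other side of C1. How long is the bond that C9 leaves? Here C3-C9 at the transition state of the amino member, 1.78 Å, is shorter than that bond at the transition state of the methyl member, 1.86 Å.

How do the two bonds stand against each other within each member? For the methyl group, C9-C6 at the transition state of the methyl member, 1.92 Å, is longer than C3-C9, 1.86 Å, and at the transition state of the methyl member, C3-C9 and C9-C6 are about equally far along. For the amino group, C9-C6 at the transition state of the amino member, 1.77 Å, and C3-C9, 1.78 Å, are about the same, while C9-C6 is further along than C3-C9 at the transition state of the amino member.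

What charge sits on the reacting atoms? On the imine carbon, the charge on C3 at the transition state of the amino member, 0.08 e, is more negative than that at the transition state of the methyl member, 0.12 e. For the migrating carbon and its destination, the two members are about the same in the charge on C9 and the charge on C6, all at the transition state.

Does the length of the new bond at the transition state go along with the barrier?

In this pair the lower barrier in electronic energy above the minimum at the reactant end of the path at ωB97M-V/def2-TZVP//B3LYP-D3(BJ)/def2-SVP in the gas phase goes with the shorter C9-C6 distance at the transition state.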